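`C/[CH:7]=[CH:6]/[CH2:4][O:9]/[CH:3]=[CH:1]\[N+](=O)[O-]`

Six atoms carry every change in this step: C1, C3, O9, C4, C6 and C7. In the reactant `C/[CH:7]=[CH:6]/[CH2:4][O:9]/[CH:3]=[CH:1]\[N+](=O)[O-]` they stand as an open chain. C1 bears the nitro group and is joined by a double bond to C3. C3 is bonded to O9, and O9 to the methylene carbon C4. C4 is bonded to C6, and C6 is joined by a double bond to C7, which bears the methyl group.

What has to happen to reach the product `C[C@@H:7]([CH:6]=[CH2:4])[C@H:1]([N+](=O)[O-])[CH:3]=[O:9]`? The two chain ends are joined there, so C1-C7 forms. The link in the middle of the chain is gone, so O9-C4 breaks. C3-O9 rises to a double bond and gives the aldehyde group, while C4-C6 rises to a double bond and gives the vinyl group. C1-C3 drops to a single bond, and C6-C7 drops to a single bond. C1 and C7 both become stereocentres.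

What shape do the reacting atoms take at the saddle point? There they form a ring of six atoms, and the calculation finds it as a chair. The geometry of this saddle point, and the geometries of the minima on both sides, were optimised at B3LYP-D3(BJ)/def2-SVP in the gas phase.

How high is the barrier at the level of the geometries, and what does the step give back? One convention comes before any answer: energies are given in electronic energy at B3LYP-D3(BJ)/def2-SVP in the gas phase, unless something else is named, and a barrier is counted from the reactant at its lowest located minimum. The optimised structures yield a 23.6 kcal/mol barrier in electronic energy above the reactant at its lowest located minimum at B3LYP-D3(BJ)/def2-SVP in the gas phase. For the two sides of the step the same structures lead to a reaction energy in electronic energy between the separate, relaxed molecules of the two sides at B3LYP-D3(BJ)/def2-SVP in the gas phase that comes to -14.7 kcal/mol.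

What does a single point with the same basis set say? The computed result is a 27.3 kcal/mol barrier in electronic energy above the reactant at its lowest located minimum at PBE0-D3(BJ)/def2-SVP//B3LYP-D3(BJ)/def2-SVP in the gas phase. Against the level of the geometries, going from B3LYP-D3(BJ)/def2-SVP to PBE0-D3(BJ)/def2-SVP//B3LYP-D3(BJ)/def2-SVP, in electronic energy in the gas phase, raises the barrier, counted from the reactant at its lowest located minimum, by 3.8 kcal/mol. The reactant and the product are linked by a reaction energy in electronic energy between the separate, relaxed molecules of the two sides at PBE0-D3(BJ)/def2-SVP//B3LYP-D3(BJ)/def2-SVP in the gas phase that comes to -15.4 kcal/mol.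

What comes with the next level, which has a basis set of its own? The saddle point now stands for a 30.2 kcal/mol barrier in electronic energy above the reactant at its lowest located minimum at M06-2X/6-31G(d)//B3LYP-D3(BJ)/def2-SVP in the gas phase. As for the difference, going from B3LYP-D3(BJ)/def2-SVP to M06-2X/6-31G(d)//B3LYP-D3(BJ)/def2-SVP, in electronic energy in the gas phase, raises the barrier, counted from the reactant at its lowest located minimum, by 6.6 kcal/mol. Between the two sides lies a reaction energy in electronic energy between the separate, relaxed molecules of the two sides at M06-2X/6-31G(d)//B3LYP-D3(BJ)/def2-SVP in the gas phase that comes to -15.4 kcal/mol.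

What remains is the level with the triple-zeta basis set. How high is the barrier there? The single points lead to a 31.1 kcal/mol barrier in electronic energy above the reactant at its lowest located minimum at ωB97X-D/def2-TZVP//B3LYP-D3(BJ)/def2-SVP in the gas phase. The step as a whole has a reaction energy in electronic energy between the separate, relaxed molecules of the two sides at ωB97X-D/def2-TZVP//B3LYP-D3(BJ)/def2-SVP in the gas phase that comes to -15.0 kcal/mol. Set beside the starting level, going from B3LYP-D3(BJ)/def2-SVP to ωB97X-D/def2-TZVP//B3LYP-D3(BJ)/def2-SVP, in electronic energy in the gas phase, raises the barrier, counted from the reactant at its lowest located minimum, by 7.6 kcal/mol.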